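A: Start with what is drawn: `CC[C:2](CC)=[N+:3](C)[BH3-:1]>>CC[CH:2](CC)[N:3](C)[BH2:1]`. C2 carries two ethyl groups and a double bond to N3, so no hydrogen stands on C2 on the left. N3 carries a methyl group and B1, and the formal positive charge sits on N3. B1 carries the formal negative charge and three hydrogens, and H1 is one of those three.

B: Now the right side of the arrow.

A: There C2 holds the former H1, the two ethyl groups and N3, four neighbours in all. N3 has lost its formal charge, and so has B1, which keeps two hydrogens and the bond to N3. The methyl group stays on N3, and neither ethyl group takes part in the drawn change.

B: Name the bonds, by label.

A: H1-C2 forms and B1-H1 breaks. C2-N3 drops to a single bond. One hydrogen moves from B1 to C2, both of them atoms joined to N3. As drawn, from left to right, this step is a hydride shift from boron to carbon in the Lewis adduct of a borane and an imine. The step starts from the Lewis adduct of the borane and the imine, and the B-N bond stays; the saddle point and the path are computed here for that adduct alone, in the gas phase.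

B: Then the four atoms to keep in view are B1, H1, C2 and N3. Set out the conventions for what comes.

A: Agreed. What follows is electronic energy at B3LYP-D3(BJ)/def2-SVP in the gas phase, with each barrier counted from the minimum at the reactant end of the path, wherever nothing else is named. Also, the charges are IAO charges and the bond orders are of Wiberg's kind, in the IAO basis.

B: With B1, H1 and C2 in view, where does the transition state lie?

A: 18% of the stretch of the path in which the bonds change lies before the transition state.

B: And by bond order, where does it lie?

A: The two forming and breaking bonds have made 15% of their change in bond order at the transition state, on average: by that measure (under 40% early, over 60% late) it is early; where it lies on the way, in per cent of the stretch, is another measure.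

B: How high does it stand?

A: The climb comes out as a barrier that comes to 26.5 kcal/mol above the minimum at the reactant end of the path, in electronic energy at B3LYP-D3(BJ)/def2-SVP in the gas phase. Beside it stands a barrier that comes to 24.3 kcal/mol above the minimum at the reactant end of the path, in electronic energy at ωB97M-V/def2-TZVP//B3LYP-D3(BJ)/def2-SVP in the gas phase.

B: Now stay with H1, the atom that B1 holds on the left and C2 holds on the right.

A: Along the path the bonds change in one stage. For H1 and its two partners, C2 and B1, once 49% of the stretch of the path in which the bonds change lies behind, the electronic energy at B3LYP-D3(BJ)/def2-SVP in the gas phase has come to 16.8 kcal/mol above the minimum at the reactant end of the path; H1-C2 measures 1.22 Å (bond order 0.60), B1-H1 measures 1.46 Å (0.28).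

B: Keep to H1-C2 and B1-H1.

A: On these two, once 97% of that stretch lies behind, the energy has come to 8.0 kcal/mol; H1-C2 measures 1.12 Å (bond order 0.87), B1-H1 measures 1.96 Å (0.05). The path goes on beyond the point at 97% of that stretch: the energy there is still 30.5 kcal/mol above the minimum at the product end of the path. The step has a -22.5 kcal/mol reaction energy between the minima at the two ends of the path, in electronic energy at B3LYP-D3(BJ)/def2-SVP in the gas phase.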